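Notes to self, drawing first: `Cl[C:1]1=[CH:7][CH:6]=[CH:5]C1.O=C/[CH:3]=[CH:2]/c1ccco1>>O=C[C@@H:3]1[C@@:1]2(Cl)C[C@H:5]([CH:6]=[CH:7]2)[C@H:2]1c1ccco1`. Chlorine sits on C1, one end of the diene C1-C7-C6-C5 inside the five-membered ring of `Cl[C:1]1=[CH:7][CH:6]=[CH:5]C1`. C5, the other end, carries a hydrogen, and a ring methylene links it to C1. In `O=C/[CH:3]=[CH:2]/c1ccco1`, the formyl group sits on C3 and the furan ring on C2. C1-C3 forms and C5-C2 forms. C3-C2 drops to a single bond, C1-C7 drops to a single bond, C6-C5 drops to a single bond, and C7-C6 rises to a double bond.

As drawn, from left to right, this step is a Diels-Alder reaction.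

The reacting atoms form a ring of six atoms at the transition state. This path is endo, with formyl as the reference group, and s-cis.

From the structures alone, the forecaster reasoned that this ring diene should react fast since its ends would already be held close together. It reasoned that the aldehyde would activate the dienophile by lowering its empty orbital. The furyl group on C2 was thought to offset that slightly. The forecaster judged that chlorine on C1 would have little effect on the barrier. For the energy of the whole step, the forecaster reasoned that swapping pi bonds for new single bonds should be downhill. It expected the bicyclic frame and the lost conjugation of the furan ring to take a little off that.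

Now the calculation. Unless something else is named, barriers are counted from the separated molecules and given in electronic energy, in the gas phase, at ωB97M-V/def2-TZVP//B3LYP-D3(BJ)/def2-SVP. This saddle point has a 14.3 kcal/mol barrier above the separated molecules, in electronic energy at ωB97M-V/def2-TZVP//B3LYP-D3(BJ)/def2-SVP in the gas phase. The blind forecast of 15.0 kcal/mol for the barrier in electronic energy above the separated molecules at ωB97M-V/def2-TZVP//B3LYP-D3(BJ)/def2-SVP in the gas phase turned out 0.7 kcal/mol too high, which counts as a hit.

Next, move the zero. The same saddle point also has a 19.5 kcal/mol barrier above the complex of the two partners, in electronic energy at ωB97M-V/def2-TZVP//B3LYP-D3(BJ)/def2-SVP in the gas phase.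

Then vary the level and keep the structures. With the saddle point and the minima on both sides kept as optimised at B3LYP-D3(BJ)/def2-SVP, the barrier in electronic energy above the separated molecules in the gas phase comes to 9.4 kcal/mol at B3LYP-D3(BJ)/def2-SVP, 11.6 kcal/mol at M06-2X/6-311+G(d,p), 11.3 kcal/mol at PBE0-D3(BJ)/def2-TZVP, 12.2 kcal/mol at ωB97X-D/def2-SVP and 14.3 kcal/mol at ωB97M-V/def2-TZVP. Taking the shifts one at a time, from B3LYP-D3(BJ)/def2-SVP to M06-2X/6-311+G(d,p)//B3LYP-D3(BJ)/def2-SVP the barrier, counted from the separated molecules, rises by 2.2 kcal/mol; both barriers are in electronic energy in the gas phase. For the next one, from B3LYP-D3(BJ)/def2-SVP to PBE0-D3(BJ)/def2-TZVP//B3LYP-D3(BJ)/def2-SVP the barrier, counted from the separated molecules, rises by 1.9 kcal/mol; both barriers are in electronic energy in the gas phase. And for the third, from B3LYP-D3(BJ)/def2-SVP to ωB97X-D/def2-SVP//B3LYP-D3(BJ)/def2-SVP the barrier, counted from the separated molecules, rises by 2.8 kcal/mol; both barriers are in electronic energy in the gas phase.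

Last, where the step leads. The path ends at a -20.6 kcal/mol reaction energy between the minima at the two ends of the path, in electronic energy at ωB97M-V/def2-TZVP//B3LYP-D3(BJ)/def2-SVP in the gas phase. The geometry's own level gives a -12.6 kcal/mol reaction energy between the minima at the two ends of the path, in electronic energy at B3LYP-D3(BJ)/def2-SVP in the gas phase. The step also has a -25.8 kcal/mol reaction energy between the separate, relaxed molecules of the two sides, in electronic energy at ωB97M-V/def2-TZVP//B3LYP-D3(BJ)/def2-SVP in the gas phase. The blind forecast of -31.0 kcal/mol for the reaction energy in electronic energy between the separate, relaxed molecules of the two sides at ωB97M-V/def2-TZVP//B3LYP-D3(BJ)/def2-SVP in the gas phase turned out 5.2 kcal/mol too low.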